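I start with what is drawn. The reactant is `C=[CH:4][C:9](=C)[CH:6](C)[OH:3]`. C6 carries a methyl group, the hydroxyl oxygen O3 and one hydrogen. O3 carries H3. C6 is bonded to C9, and C9 bears a terminal methylene group by a double bond. C9 is also bonded to C4. C4 carries H4 and its own terminal methylene group.

Now the products: `C[CH:6]=[O:3]`, `C=[C:4]=[C:9]=C` and `[H][H]`. Three fragments from one molecule. I go through the bonds one by one. O3-H3 breaks. C4-H4 breaks. H3-H4 forms, and that is the hydrogen molecule. C6-C9 breaks, which frees the aldehyde from the four-carbon chain. C6-O3 rises to a double bond. C4-C9 rises to a double bond, so the chain ends with three double bonds in a row.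

I count the reacting atoms: H3, O3, C6, C9, C4, H4. At the saddle point they form a ring of six atoms. Three bonds break and one forms in this one step.

The questions are now clear to me. How high is the barrier? And how much does that number move when the level changes, on the same set of optimised structures?

I need a convention before any energy: barriers are counted from the minimum at the reactant end of the path; unless something else is named they are given in electronic energy, in the gas phase, at B3LYP-D3(BJ)/def2-SVP.

For the climb itself the calculation gives a barrier of 99.4 kcal/mol in electronic energy above the minimum at the reactant end of the path at B3LYP-D3(BJ)/def2-SVP in the gas phase. For the two ends of the path it gives a reaction energy of 59.2 kcal/mol in electronic energy between the minima at the two ends of the path at B3LYP-D3(BJ)/def2-SVP in the gas phase.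

Next I take the level whose name stands closest to that one. The calculation then gives a barrier of 99.9 kcal/mol in electronic energy above the minimum at the reactant end of the path at B3LYP/def2-SVP//B3LYP-D3(BJ)/def2-SVP in the gas phase. As for the shift, set against B3LYP-D3(BJ)/def2-SVP, B3LYP/def2-SVP//B3LYP-D3(BJ)/def2-SVP moves the barrier, counted from the minimum at the reactant end of the path, by 0.5 kcal/mol, which counts as about the same, both in electronic energy in the gas phase. The two ends of the path come with a reaction energy of 56.6 kcal/mol in electronic energy between the minima at the two ends of the path at B3LYP/def2-SVP//B3LYP-D3(BJ)/def2-SVP in the gas phase.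

Then I move on to the two levels with the other basis set. The next single points give a barrier of 109.1 kcal/mol in electronic energy above the minimum at the reactant end of the path at M06-2X/def2-TZVP//B3LYP-D3(BJ)/def2-SVP in the gas phase. Set against B3LYP-D3(BJ)/def2-SVP, M06-2X/def2-TZVP//B3LYP-D3(BJ)/def2-SVP raises the barrier, counted from the minimum at the reactant end of the path, by 9.8 kcal/mol, both in electronic energy in the gas phase. Beside it stands a reaction energy of 63.4 kcal/mol in electronic energy between the minima at the two ends of the path at M06-2X/def2-TZVP//B3LYP-D3(BJ)/def2-SVP in the gas phase.

One level remains. Here the calculation gives a barrier of 110.3 kcal/mol in electronic energy above the minimum at the reactant end of the path at ωB97M-V/def2-TZVP//B3LYP-D3(BJ)/def2-SVP in the gas phase, and with it a reaction energy of 64.7 kcal/mol in electronic energy between the minima at the two ends of the path at ωB97M-V/def2-TZVP//B3LYP-D3(BJ)/def2-SVP in the gas phase. Set against B3LYP-D3(BJ)/def2-SVP, ωB97M-V/def2-TZVP//B3LYP-D3(BJ)/def2-SVP raises the barrier, counted from the minimum at the reactant end of the path, by 11.0 kcal/mol, both in electronic energy in the gas phase.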